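Notes to self on this cycloaddition, starting from the drawing. The nitrile oxide `COc1cccc([C:5]#[N+:3][O-:8])c1` is a chain of three atoms: C5 is triple-bonded to N3, and N3 is bonded to O8. The formal plus sits on N3 and the formal minus on O8. C5 also carries the aryl ring, which has a methoxy group meta to the point of attachment. The alkyne `C[C:7]#[C:6]Br` has a methyl group on C7 and a bromine on C6, with the triple bond between those two carbons.

Each alkyne carbon can meet either end of the chain, and that gives the fork. On the path called bromo-bearing carbon at carbon, drawn as `COc1cccc([C:5]#[N+:3][O-:8])c1.C[C:7]#[C:6]Br>>COc1cccc(-[c:5]2[n:3][o:8][c:7](C)[c:6]2Br)c1`, C5-C6 and O8-C7 form. Bromine ends up on the ring carbon next to C5, and methyl on the ring carbon next to O8. On the path called bromo-bearing carbon at oxygen, drawn as `COc1cccc([C:5]#[N+:3][O-:8])c1.C[C:7]#[C:6]Br>>COc1cccc(-[c:5]2[n:3][o:8][c:6](Br)[c:7]2C)c1`, C5-C7 and O8-C6 form. Here methyl ends up on the ring carbon next to C5, and bromine on the ring carbon next to O8. Both paths form two bonds and close a five-membered ring, and only the pairing differs.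

The forecaster reasoned that C5 would be the electron-poor end of the chain and O8 the electron-rich end. It expected that the alkyne carbon with the greater electron density would bond to C5. The forecaster thought that the inductive pull of bromine would make C6 the more electrophilic site. The forecaster reasoned that the oxygen end would tolerate the larger bromine more readily than C5 with its aryl ring. The forecaster expected that O8 would bond to C6 and that C5 would bond to C7. The forecaster expected that the bromo-bearing carbon at oxygen path would have the lower barrier. It also guessed a size for the gap between the two barriers.

The level is ωB97M-V/def2-TZVP//B3LYP-D3(BJ)/def2-SVP in the gas phase, the energies are given in electronic energy and a barrier is counted from the separated molecules, unless something else is named. Turning to the two barriers: the blind forecast that the bromo-bearing carbon at oxygen path would have the lower barrier does not hold: the barrier in electronic energy above the separated molecules at ωB97M-V/def2-TZVP//B3LYP-D3(BJ)/def2-SVP in the gas phase on the bromo-bearing carbon at carbon path, 15.5 kcal/mol, is lower than that on the bromo-bearing carbon at oxygen path, 17.7 kcal/mol. The blind forecast of 2.0 kcal/mol for the gap by which the bromo-bearing carbon at oxygen path would lie below the other, both barriers taken in electronic energy above the separated molecules at ωB97M-V/def2-TZVP//B3LYP-D3(BJ)/def2-SVP in the gas phase, came out 4.2 kcal/mol too large.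

Set side by side, the barrier in electronic energy above the separated molecules at ωB97M-V/def2-TZVP//B3LYP-D3(BJ)/def2-SVP in the gas phase of the bromo-bearing carbon at carbon path lies 2.2 kcal/mol below that of the bromo-bearing carbon at oxygen path. The bromo-bearing carbon at carbon path is favoured over the bromo-bearing carbon at oxygen path, of the paths computed.

Next question: what do the two transition states look like? Each holds a ring of five atoms, with the chain C5, N3, O8 closing onto the two alkyne carbons. By bond order is meant the Wiberg bond order in the IAO basis, by charge the IAO charge, at B3LYP-D3(BJ)/def2-SVP. In the calculation, the transition state is early in both paths.

Now the two forming bonds within each path. At the transition state of the bromo-bearing carbon at carbon path, C5-C6 and O8-C7 are about equally far along, and at the transition state of the bromo-bearing carbon at oxygen path, C5-C7 and O8-C6 are about equally far along. Across the pair, the two paths are about the same in the mean share of their change in bond order that the two forming bonds have made, the charge on C5, the charge on O8 and the synchronicity, all at the transition state.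

The alkyne carbons are the place to look for a difference between the paths. One optimised saddle point has -0.24 e on C6 at the transition state of the bromo-bearing carbon at carbon path and 0.02 e on C7. The rival saddle point has -0.17 e on C6 at the transition state of the bromo-bearing carbon at oxygen path and -0.07 e on C7.

Now the far end of each path, the two ring products. The reaction energy in electronic energy between the separate, relaxed molecules of the two sides at ωB97M-V/def2-TZVP//B3LYP-D3(BJ)/def2-SVP in the gas phase on the bromo-bearing carbon at oxygen path, -85.0 kcal/mol, is higher than that on the bromo-bearing carbon at carbon path, -87.3 kcal/mol.

For the level of the geometries, the barrier in electronic energy above the separated molecules at B3LYP-D3(BJ)/def2-SVP in the gas phase on the bromo-bearing carbon at oxygen path, 14.2 kcal/mol, is higher than that on the bromo-bearing carbon at carbon path, 11.5 kcal/mol.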